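`CC(=O)[N-:5]/[N+:8](C)=[N:3]/C(F)F.Br[C:4]#[CH:1]`

N5 carries the acetyl group and the formal negative charge. N8, next to it, carries a methyl group and the formal positive charge, and N3 at the other end of the chain carries the difluoromethyl group. On the second molecule, C4 bears bromine and C1 bears hydrogen. The step as drawn is `CC(=O)[N-:5]/[N+:8](C)=[N:3]/C(F)F.Br[C:4]#[CH:1]>>CC(=O)[N:5]1[N:8](C)[N:3](C(F)F)[C:4](Br)=[CH:1]1`.

As drawn, from left to right, this step is a 1,3-dipolar cycloaddition of an azimine to an alkyne.

The product holds a ring of five atoms, closed by the new bonds N3-C4 and N5-C1, and N3-N8 drops to a single bond and C1-C4 to a double bond.

How high should the climb be? The forecaster reasoned that the acetyl group would draw the negative charge on N5 into its carbonyl. It expected a poorer nucleophile there and a barrier raised against a bare azimine. The forecaster also thought that nitrogen-rich dipoles should have small frontier orbital gaps with alkynes, which would keep the barrier in check.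

And how far downhill should the step run? The forecaster expected two strong sigma bonds to form at the cost of the alkyne pi bond and the pi system of the dipole. It thought that the ring of the product would bring no extra stabilisation. It reasoned that the azimine should be a high-energy species with weak nitrogen-nitrogen bonding. The forecaster concluded that the step should run strongly downhill.

Now the climb itself. For the numbers that follow, unless something else is named, an energy here is an electronic energy at ωB97M-V/def2-TZVP on geometries from B3LYP-D3(BJ)/def2-SVP in the gas phase, and a barrier is counted from the separated molecules. The calculation gives a barrier of 14.0 kcal/mol in electronic energy above the separated molecules at ωB97M-V/def2-TZVP//B3LYP-D3(BJ)/def2-SVP in the gas phase. The blind forecast of 17.0 kcal/mol for the barrier in electronic energy above the separated molecules at ωB97M-V/def2-TZVP//B3LYP-D3(BJ)/def2-SVP in the gas phase lies 3.0 kcal/mol over the calculated value.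

What if the count starts elsewhere? The two partners also form a complex, and from that minimum the calculation finds a barrier of 17.1 kcal/mol in electronic energy above the complex of the two partners at ωB97M-V/def2-TZVP//B3LYP-D3(BJ)/def2-SVP in the gas phase.

The distance between the two zeros can also be read where the geometries were made. Counted from the complex of the two partners the barrier in electronic energy at B3LYP-D3(BJ)/def2-SVP in the gas phase is 5.9 kcal/mol higher than counted from the separated molecules. Keep basis-set superposition in mind: with a double-zeta basis, partners that sit close use each other's basis functions, so the complex and the saddle point both come out a few kcal/mol too low relative to the separated molecules.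

What do other levels make of the same structures? Keeping the structures of the saddle point and of the minima on both sides as B3LYP-D3(BJ)/def2-SVP gave them, the barrier in electronic energy above the separated molecules in the gas phase is 7.5 kcal/mol at B3LYP-D3(BJ)/def2-SVP, 6.9 kcal/mol at B3LYP-D3(BJ)/6-31G(d), 6.9 kcal/mol at PBE0-D3(BJ)/def2-SVP and 14.0 kcal/mol at ωB97M-V/def2-TZVP. Two of these can be set against the level of the geometries. In electronic energy in the gas phase, the change from B3LYP-D3(BJ)/def2-SVP to B3LYP-D3(BJ)/6-31G(d)//B3LYP-D3(BJ)/def2-SVP moves the barrier, counted from the separated molecules, by 0.6 kcal/mol, which counts as about the same. In electronic energy in the gas phase, the change from B3LYP-D3(BJ)/def2-SVP to PBE0-D3(BJ)/def2-SVP//B3LYP-D3(BJ)/def2-SVP moves the barrier, counted from the separated molecules, by 0.6 kcal/mol, which counts as about the same.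

Last comes the medium. The first solvent appears in two continuum models. Going from the gas phase to a conductor-like polarizable continuum model of acetonitrile at B3LYP-D3(BJ)/def2-SVP, in electronic energy, raises the barrier, counted from the separated molecules, by 1.8 kcal/mol. Going from the gas phase to the SMD (solvation model based on density) continuum model of acetonitrile at B3LYP-D3(BJ)/def2-SVP, in electronic energy, moves the barrier, counted from the separated molecules, by 0.6 kcal/mol, which counts as about the same. The second solvent also appears in two. Going from the gas phase to a conductor-like polarizable continuum model of toluene at B3LYP-D3(BJ)/def2-SVP, in electronic energy, raises the barrier, counted from the separated molecules, by 1.1 kcal/mol. Going from the gas phase to the SMD (solvation model based on density) continuum model of toluene at B3LYP-D3(BJ)/def2-SVP, in electronic energy, moves the barrier, counted from the separated molecules, by 0.1 kcal/mol, which counts as about the same.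

Where does the step lead? The path shows a -64.2 kcal/mol reaction energy in electronic energy between the minima at the two ends of the path at B3LYP-D3(BJ)/def2-SVP in the gas phase. The same path shows a -66.4 kcal/mol reaction energy in electronic energy between the minima at the two ends of the path at ωB97M-V/def2-TZVP//B3LYP-D3(BJ)/def2-SVP in the gas phase. The two sides show a -73.9 kcal/mol reaction energy in electronic energy between the separate, relaxed molecules of the two sides at ωB97M-V/def2-TZVP//B3LYP-D3(BJ)/def2-SVP in the gas phase. The blind forecast of -42.0 kcal/mol for the reaction energy in electronic energy between the separate, relaxed molecules of the two sides at ωB97M-V/def2-TZVP//B3LYP-D3(BJ)/def2-SVP in the gas phase lies 31.9 kcal/mol over the calculated value.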